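Take this step and start by reading the groups at its reacting atoms straight off the structures: `CN[C:7](=O)[O:1][CH2:8][C:3](N)=O>>[O:1]=[CH2:8].CN[C:7](=O)[C:3](N)=O`. A carbon-carbon bond forms, a carbon-carbon bond breaks, a carbon-oxygen bond breaks and a carbon-oxygen single bond becomes a double bond: this step and the other members of its class, steps that start from one molecule, taken from two public data sets and computed anew, share this pattern of bonds. The sorting looks at the changing bonds and at which of them share an atom, at nothing beyond in the molecule; the members hold up to 10 non-hydrogen atoms.

What do you see to the left of the arrow? One open-chain molecule with a carbonyl carbon at each end. C7 carries a doubly bonded oxygen and a methylamino group, and it is also bonded to O1, which makes this end a carbamate. O1 has C8 as its other neighbour. C8 is a methylene carbon, carrying two hydrogens, and it is bonded to C3. C3 is the carbon of a primary amide group, with its own doubly bonded oxygen and its amino group.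

Which bonds change? Four of them, all among C7, O1, C8 and C3. C7-O1 breaks, C8-C3 breaks, C8-O1 rises to a double bond and C7-C3 forms. At the saddle point, these reacting atoms form a ring of four atoms.

And what is new to the right of the arrow? There are now two molecules. O1 and C8 make up formaldehyde. The new C7-C3 bond joins the two carbonyl carbons directly, which gives a diamide with the methylamino group on C7 and the amino group on C3.

The two barriers told here count from the minimum at the reactant end of the path; in this class one molecule passes through the saddle point; all at B3LYP-D3(BJ)/def2-SVP, geometries and harmonic frequencies too, as an ideal gas at 298.15 K and 1 atm. Zero-point energy, thermal enthalpy and entropy all change on the way up; the first two changes, and minus the temperature times the third, make the electronic barrier a free energy of activation. -3.1 kcal/mol: that is the correction of this step, whose barrier is 97.8 kcal/mol in electronic energy and 94.7 kcal/mol in free energy. 101 steps counted for the class: a median correction of -2.6 kcal/mol, four in five between -4.7 kcal/mol and -1.3 kcal/mol; this step's correction lies inside that range. The rule to carry over: electronic barrier less 2.6 kcal/mol gives the barrier in free energy, within 2.1 kcal/mol for at least four in five counted steps. 97.8 kcal/mol less 2.6 kcal/mol leaves 95.2 kcal/mol; computed: 94.7 kcal/mol; the gap, 0.5 kcal/mol, lies inside the margin.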